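`C[c:4]1[n:8][n:5][cH:10][n:9][n:3]1.C[C:1](C)=[CH2:6]>>C[C@:4]12[N:8]=[N:5][C@H:10]([N:9]=[N:3]1)[CH2:6][C:1]2(C)C`

`C[c:4]1[n:8][n:5][cH:10][n:9][n:3]1.CN(C)C(=O)[C:1](C)=[CH2:6]>>CN(C)C(=O)[C@@:1]1(C)[C@:4]2(C)[N:8]=[N:5][C@@H:10]([N:9]=[N:3]2)[CH2:6]1`

The two reactions shown share their class: either one, taken from left to right as drawn, is a Diels-Alder reaction of an azine with an alkene or allene.

One group on one carbon separates the two reactions: where the methyl member has a methyl group on C1 of the alkene, the dimethylcarbamoyl member has a dimethylcarbamoyl group. Each left-hand side holds two molecules. One is the same in both reactions, a six-membered ring of four nitrogens and two carbons, with a methyl group on C4 and a hydrogen on C10; going round the ring, the atoms run C4, N8, N5, C10, N9, N3. The other is the alkene, with its double bond C1-C6, where C6 is a methylene end and C1 carries a methyl group plus the group that varies. Each right-hand side holds one molecule, a cage with C4 and C10 as bridgehead carbons, joined by three two-atom bridges: N8-N5, N3-N9 and C1-C6.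

In both members, the right-hand side has two new bonds, C4-C1 and C10-C6. C1-C6 drops to a single bond. C4-N3, C4-N8, N5-C10 and N9-C10 each drop to a single bond, while N3-N9 and N8-N5 each rise to a double bond.

The changed group stands directly on C1 on both sides: on the left, on a carbon of the double bond; on the right, on the carbon that carries the new bond C4-C1. In the dimethylcarbamoyl member, its carbonyl carbon is the atom bonded to C1, and the oxygen and the dimethylamino nitrogen are bonded to that carbonyl carbon.

Two reaction energies within 1.0 kcal/mol of each other are too close to call; otherwise the more negative one is named as the lower; structures are not part of the comparison: reactants and products are the gas-phase ones in both media; a reaction energy is, for both members, the difference between the separate, relaxed molecules of the two sides, left-hand side subtracted from right-hand side; the reaction energies compared are electronic ones, from the single level B3LYP-D3(BJ)/def2-SVP.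

Taken in the gas phase, the reaction energy is -19.8 kcal/mol in the methyl member's case and -14.4 kcal/mol in the dimethylcarbamoyl member's; the difference comes to 5.4 kcal/mol, and the lower value belongs to the methyl member.

The methyl member's reaction energy in a conductor-like polarizable continuum model of acetonitrile amounts to -19.3 kcal/mol, the dimethylcarbamoyl member's to -14.6 kcal/mol: the methyl member is lower in reaction energy by 4.7 kcal/mol.

Subtracting the methyl member's reaction energy from the dimethylcarbamoyl member's gives the energy of a formal exchange: the dimethylcarbamoyl member's reaction forwards, the methyl member's backwards.

The step from the gas phase to the conductor-like model of acetonitrile changes the reaction energy of the methyl member by +0.5 kcal/mol and that of the dimethylcarbamoyl member by -0.2 kcal/mol: the difference goes from +5.4 kcal/mol to +4.7 kcal/mol, a change of 0.7 kcal/mol.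

From 277 reactions of this class 319 pairs were formed and counted: a reaction energy shifts by 1.5 kcal/mol in the median, a difference by 0.7 kcal/mol (sizes only); eight in ten differences change by 1.3 kcal/mol at most; 233 pairs can be ranked in the gas phase, and in the conductor-like model of acetonitrile the ranking is unchanged in 207, reversed in none and lost, as too close, in 26; the pairs counted for the class include this pair.

If a pair is a new one of this class, take the difference in the conductor-like model of acetonitrile to be its value in the gas phase: within 1.3 kcal/mol of that value eight times out of ten; the ranking is kept in 207 of 233 ranked pairs; one reaction energy alone shifts by 1.5 kcal/mol in the median, at least double the 0.7 kcal/mol of a difference; the accuracy of the continuum model is not what these counts test.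

For this pair the rule is off by 0.7 kcal/mol, a miss within the 1.3 kcal/mol that covers eight pairs in ten; in the gas phase as in the conductor-like model of acetonitrile, the lower reaction energy belongs to the methyl member.

How often such an estimate holds was counted on some computed cases of the class; for further cases it may hold less often.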